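`O=[C:4]1[CH2:6][C@H:9](c2ccncc2)[O:5]1>>O=[C:4]=[O:5].c1cc([CH:9]=[CH2:6])ccn1`

`COC(=O)[C@H:9]1[CH2:6][C:4](=O)[O:5]1>>COC(=O)[CH:9]=[CH2:6].O=[C:4]=[O:5]`

The two reactions drawn here belong to one class: read from left to right, each is a loss of carbon dioxide from a beta-lactone ([2+2] cycloreversion to an alkene).

Same in both: the reactant is a beta-lactone, a four-membered ring of three carbons and one oxygen. Going round the ring by label: C4 is the carbonyl carbon, bonded to C6, a methylene; C6 is bonded to C9, a ring carbon with one hydrogen, drawn as a stereocentre; C9 is bonded to the ring oxygen O5, and O5 is bonded back to C4. The bond changes are shared by both members too: C6-C4 breaks, C9-O5 breaks, C6-C9 rises to a double bond, and O5-C4 rises to a double bond. The one thing that differs is the group on C9. In the 4-pyridyl member it's a pyridine ring, attached through the carbon opposite its nitrogen; in the methoxycarbonyl member it's a methyl ester group, attached through its carbonyl carbon. Either way, the group sits directly on a reacting atom, C9. Products: C4, O5 and the carbonyl oxygen end up as carbon dioxide in both. C6 and C9 end up as the alkene, with the group still on C9: a vinylpyridine from the 4-pyridyl member, methyl acrylate from the methoxycarbonyl member.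

Both members' barriers are counted from the reactant at its lowest located minimum; both kinds of energy are asked on one set of geometries, optimised at B3LYP-D3(BJ)/def2-SVP, with the harmonic frequencies from there; the numbers compared are barriers at B3LYP-D3(BJ)/def2-SVP in the gas phase; two barriers that lie 1.0 kcal/mol or less apart count as too close to call; the free energies are for 298.15 K, each molecule taken as an ideal gas at 1 atm.

In electronic energy one finds a barrier of 35.2 kcal/mol for the 4-pyridyl member and of 39.0 kcal/mol for the methoxycarbonyl member; the 4-pyridyl member's is the lower by 3.8 kcal/mol.

In free energy the calculation gives 32.1 kcal/mol for the 4-pyridyl member and 36.1 kcal/mol for the methoxycarbonyl member; the 4-pyridyl member's is the lower by 4.0 kcal/mol.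

The barriers move by -3.1 kcal/mol for the 4-pyridyl member and by -2.9 kcal/mol for the methoxycarbonyl member between electronic energy and free energy; the gap between the two, counted as the methoxycarbonyl member's barrier less the 4-pyridyl member's, changes from +3.8 kcal/mol to +4.0 kcal/mol, by 0.2 kcal/mol.

For the 196 pairs counted in this class, which 106 reactions make up, by size, the median move is 3.1 kcal/mol for a barrier and 0.3 kcal/mol for a gap, and eight gaps of ten move by 0.7 kcal/mol or less; among the 151 pairs with a called gap in electronic energy the order is the same in free energy for 142, the other way round for none and too close to call for 9; the count holds this pair too.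

Where a further pair of the class comes in, the gap in free energy is estimated as the gap in electronic energy, plus or minus 0.7 kcal/mol in eight cases of ten; against a gap's 0.3 kcal/mol, a barrier's own median move is 3.1 kcal/mol: twice as much or more; the 0.7 kcal/mol comes from the spread of the gaps' moves and holds nothing of the error of the harmonic treatment.

This pair's gap moves by 0.2 kcal/mol, within the 0.7 kcal/mol that eight of ten keep; and the order stands: the lower barrier is the 4-pyridyl member's in electronic energy and in free energy.

How often such an estimate holds was counted on some computed cases of the class; for further cases it may hold less often.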